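Which bonds have to be made and broken in `Cc1ccc([N:2]=[N+:1]=[N-:6])cc1.C1[CH:8]=[CH:9]1>>Cc1ccc([N:2]2[N:1]=[N:6][C@@H:9]3C[C@H:8]23)cc1`? The step drawn here, read from left to right, is a 1,3-dipolar cycloaddition of an azide to an alkene. Two bonds form, N2-C8 and N6-C9, and you can read both off the labels. Is any pair of bonded atoms parted on the way across the arrow? No: the list of broken bonds is empty. What you have instead is a change of drawn bond order at two places: N2-N1 drops to a single bond, and C8-C9 drops to a single bond. N1-N6 is drawn double on both sides of the arrow.

What are the two molecules? The left-hand one is an azide on a benzene ring, with a methyl group on the ring carbon para to the azide. Follow the chain of three nitrogens outward from the ring: N2 is bonded to the ring carbon, N1 in the middle carries the formal plus charge, and N6 at the end carries the formal minus charge. The other molecule is cyclopropene, a three-membered ring of C8, C9 and one methylene carbon. C8 and C9 are the alkene carbons, and each bears one hydrogen and no substituent. At the saddle point, the reacting atoms form a ring of five atoms.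

What is new in the product? A five-membered ring of N2, N1, N6, C9 and C8 now shares its C8-C9 edge with the three-membered ring, and the formal charges are gone. N2 keeps the aromatic ring as its substituent, while C8 and C9 are drawn as stereocentres, each still bearing its hydrogen.

Geometries from B3LYP-D3(BJ)/def2-SVP; on them electronic energies in the gas phase, barriers from the separated molecules. Between M06-2X/def2-TZVP and ωB97M-V/def2-TZVP this step's barrier moves by -2.2 kcal/mol: from 16.5 kcal/mol to 14.3 kcal/mol. Eight of ten of the 443 steps of its class computed alike show a move between -2.7 kcal/mol and -1.9 kcal/mol, with a median of -2.4 kcal/mol: this step lies inside that span. In eight of ten or more of these steps the class's median, added to the barrier at M06-2X/def2-TZVP, gave the barrier at ωB97M-V/def2-TZVP to within 0.5 kcal/mol: on a next step of the class computed alike allow for that much. Tried on this step: 14.1 kcal/mol expected, 14.3 kcal/mol found at ωB97M-V/def2-TZVP: off by 0.2 kcal/mol, inside the allowance.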